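The bonds that change in `N#C[C:5]1(C#N)[CH2:3][N:4]1c1ccccc1F>>N#C[C-:5](C#N)[N+:4](c1ccccc1F)=[CH2:3]` are C5-C3, which breaks, and N4-C3, which rises to a double bond. The step drawn here, read from left to right, is a ring opening of an aziridine to an azomethine ylide. Both sides hold the same atoms, so one molecule gives one molecule, and no second partner is drawn. The reactant is a three-membered ring of C5, C3 and N4. C5 is a quaternary ring carbon: it carries two cyano groups and is bonded to both C3 and N4. C3 is the ring's methylene carbon, bearing two hydrogens. N4 is the ring nitrogen, a neutral tertiary amine nitrogen, and its third substituent is a fluorophenyl group, attached through a carbon of the benzene ring, with the fluorine on the neighbouring carbon of that ring. All formal charges in the reactant are zero. The cyano groups and the fluorophenyl group stand on different ring atoms, and C3 carries neither of them. In the product the three-membered ring is gone, and an open chain runs from C3 through N4 to C5. What is new is the double bond between N4 and C3, a positive formal charge on N4, and a negative formal charge on C5, which keeps both cyano groups and its bond to N4. C3 is now a methylene end, bound to N4 alone. The two formal charges cancel, so the product is neutral overall, as the reactant is, and the fluorophenyl group is drawn unchanged on both sides. Electronic energies in the gas phase, barriers from the reactant at its lowest located minimum; both levels on geometries from B3LYP-D3(BJ)/def2-SVP. This step's barrier is 25.9 kcal/mol at B3LYP-D3(BJ)/def2-SVP and 34.0 kcal/mol at ωB97M-V/def2-TZVP: it moves by +8.1 kcal/mol. The class's own record, 57 steps computed alike: a median move of +8.1 kcal/mol, eight of ten from +7.3 kcal/mol to +8.3 kcal/mol: this step lies inside that span. For a next step of this class computed alike: add the class's median to the barrier at B3LYP-D3(BJ)/def2-SVP and allow for 0.8 kcal/mol: so near the sum came to the barrier at ωB97M-V/def2-TZVP in eight of ten or more of these steps. For this step the sum is 34.0 kcal/mol and the barrier at ωB97M-V/def2-TZVP 34.0 kcal/mol: 0.0 kcal/mol apart, within the allowance.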